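`Fc1cccc([CH2:5][OH:7])c1.COC[N:6]=[CH2:9]>>Fc1cccc([CH:5]=[O:7])c1.COC[NH:6][CH3:9]`

`COC(OC)[CH2:5][OH:7].COC[N:6]=[CH2:9]>>COC(OC)[CH:5]=[O:7].COC[NH:6][CH3:9]`

The two reactions drawn here belong to one class: read from left to right, each is an uncatalysed transfer of two hydrogens from an alcohol to an imine.

The imine is the same in both reactions: N6 is doubly bonded to the methylene carbon C9 and carries a methoxymethyl group. Each alcohol has a primary carbinol carbon, C5, which bears the hydroxyl oxygen O7 and the hydrogen H5, while O7 bears the hydrogen H7. The bond changes are also common to both reactions. H5-C5 and O7-H7 break, whereas H5-C9 and H7-N6 form. C5-O7 rises to a double bond, and C9-N6 drops to a single bond. The one group that is changed stands directly on C5, an atom that loses a bond. In the 3-fluorophenyl member it is a benzene ring with fluorine meta to its link to C5. In the dimethoxymethyl member it is a saturated carbon bearing two methoxy groups and one hydrogen. The product from each alcohol is an aldehyde that keeps the changed group on C5, with C5 doubly bonded to O7. The amine product is common to both: N6 bears the former H7, the methyl group built from C9 and the former H5, and the methoxymethyl group.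

The two barriers have the same kind of zero: the separated molecules; the geometries come from B3LYP-D3(BJ)/def2-SVP for both kinds of energy, the harmonic frequencies from the same level; at 1.0 kcal/mol or less a gap counts as too close to call; all barriers here come from one level, B3LYP-D3(BJ)/def2-SVP, in the gas phase; the zero-point-corrected energy is the electronic energy plus the zero-point energy of the harmonic vibrations.

In electronic energy one finds a barrier of 13.7 kcal/mol for the 3-fluorophenyl member and of 17.0 kcal/mol for the dimethoxymethyl member; between the two lies a gap of 3.3 kcal/mol, the 3-fluorophenyl member being the lower.

The barriers in the zero-point-corrected energy are 11.6 kcal/mol for the 3-fluorophenyl member and 15.4 kcal/mol for the dimethoxymethyl member, a gap of 3.8 kcal/mol with the 3-fluorophenyl member as the lower.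

The barriers move by -2.1 kcal/mol for the 3-fluorophenyl member and by -1.6 kcal/mol for the dimethoxymethyl member between electronic energy and the zero-point-corrected energy; the dimethoxymethyl member's barrier less the 3-fluorophenyl member's makes a gap of +3.3 kcal/mol before the change and of +3.8 kcal/mol after, a move of 0.5 kcal/mol.

Across 192 counted pairs of 189 reactions in this class, a barrier's move has a median size of 1.6 kcal/mol, a gap's move one of 0.2 kcal/mol, and eight of ten gaps move by no more than 0.6 kcal/mol; the order that is called in electronic energy, in 103 pairs, stands in the zero-point-corrected energy in 94, is turned round in none and is too close to call in 9; the class's count takes in this pair too.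

If a further pair of this class is in question, what the gap is in electronic energy serves as the estimate in the zero-point-corrected energy, and eight of ten stay within 0.6 kcal/mol of that; the barriers themselves move at least twice as far: 1.6 kcal/mol in the median against 0.2 kcal/mol; these numbers leave aside how near the harmonic treatment comes to the truth.

The gap of this pair moves by 0.5 kcal/mol, which lies within the 0.6 kcal/mol that covers eight cases of ten; the 3-fluorophenyl member has the lower barrier in electronic energy and in the zero-point-corrected energy alike: the order holds.

How often such an estimate holds was counted on some computed cases of the class; for further cases it may hold less often.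

Outside that comparison, on the same geometries, the more reliable ωB97M-V/def2-TZVP gives electronic barriers of 25.6 kcal/mol for the 3-fluorophenyl member and 29.0 kcal/mol for the dimethoxymethyl member.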